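The fluoro member is drawn as `O=[C:8]=[CH:7]F.FC(F)(F)[CH:9]=[O:2]>>O=[C:8]1[C@@H:7](F)[C@H:9](C(F)(F)F)[O:2]1`, and the chloro member as `O=[C:8]=[CH:7]Cl.FC(F)(F)[CH:9]=[O:2]>>O=[C:8]1[C@H:7](Cl)[C@@H:9](C(F)(F)F)[O:2]1`. The two reactions shown share their class: either one, taken from left to right as drawn, is a [2+2] cycloaddition of a ketene with a carbonyl compound to a beta-lactone.

Common to both members is the aldehyde on the left-hand side, `[O:2]=[CH:9]C(F)(F)F`, trifluoroacetaldehyde, whose carbonyl carbon C9 is double-bonded to O2 and carries the trifluoromethyl group. Beside it stands the ketene, in which C8 is double-bonded both to its own oxygen and to C7, and C7 carries one hydrogen and one halogen atom. The right-hand side of each member holds one molecule, a beta-lactone with a four-membered ring. The atoms of that ring are C7, C8, O2 and C9. The right-hand side has two bonds that the left-hand side lacks: C7-C9 and C8-O2. Of the left-hand side's double bonds, C7-C8 drops to a single bond and C9-O2 drops to a single bond. The one group changed from one member to the other is that halogen atom: fluorine in the fluoro member, chlorine in the chloro member. On the left-hand side it sits on C7, an atom whose bonds change. On the right-hand side it sits on the same atom, now a ring carbon bonded to both C8 and C9.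

Lower means more negative or less positive, and a lower member is named only where the two differ by more than 1.0 kcal/mol; a reaction energy is, for both members, the difference between the separate, relaxed molecules of the two sides, left-hand side subtracted from right-hand side; structures are not part of the comparison: reactants and products are those of B3LYP-D3(BJ)/def2-SVP, and so are the harmonic frequencies; only the kind of energy changes; level and medium stay B3LYP-D3(BJ)/def2-SVP and the gas phase; a molecule's zero-point-corrected energy takes in, beside the electronic energy, the energy that its harmonic vibrations keep at absolute zero. In electronic energy the fluoro member shows a reaction energy of -49.0 kcal/mol, the chloro member one of -42.2 kcal/mol, so that the fluoro member lies 6.8 kcal/mol lower. For the reaction energy in the zero-point-corrected energy the calculation returns -44.2 kcal/mol for the fluoro member and -37.6 kcal/mol for the chloro member, so that the fluoro member lies 6.6 kcal/mol lower. The difference, the chloro member's reaction energy less the fluoro member's, is itself a reaction energy: that of a formal exchange, the chloro member's reaction run forwards and the fluoro member's run backwards. The shifts from electronic energy to the zero-point-corrected energy are +4.8 kcal/mol (the fluoro member) and +4.6 kcal/mol (the chloro member); with its sign, the difference is +6.8 kcal/mol before and +6.6 kcal/mol after the change, 0.2 kcal/mol apart. The count for this class covers 461 pairs built from 357 reactions: the median shift of a reaction energy is 4.8 kcal/mol in size, the median change of a difference 0.2 kcal/mol; eight in ten differences change by 0.4 kcal/mol or less; a lower member can be named in electronic energy in 393 pairs: in the zero-point-corrected energy the same member is lower in 388, the other in none, and the call is too close in 5; this pair is part of that count. If the pair is a new one of this class, take the difference in the zero-point-corrected energy to be its value in electronic energy: within 0.4 kcal/mol of that value eight times out of ten; of the 393 ranked pairs the ranking survives in 388; the 0.2 kcal/mol of a difference compares with 4.8 kcal/mol for a reaction energy on its own: at least double; the counts compare one setting with the other and give no verdict on the harmonic treatment. In this pair the difference changes by 0.2 kcal/mol, within the rule's 0.4 kcal/mol; in electronic energy as in the zero-point-corrected energy, the lower reaction energy belongs to the fluoro member.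

How often such an estimate holds was counted on some computed cases of the class; for further cases it may hold less often.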